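Bonds first: you have two to make and one to break in `N/[CH:7]=[C:2](\N)N[CH:8]=O>>N[CH2:7][C:2]1(N)N[C:8]1=O`, and their labels are C7-H8, C2-C8 and C8-H8. Sorted by what happens to the bonds, this step stands with steps that start from one molecule, from a public data set, recomputed alike, in which likewise a carbon-carbon bond forms, a carbon-hydrogen bond forms, a carbon-hydrogen bond breaks and a carbon-carbon double bond becomes a single bond. Of a structure only the changing bonds, and which of them have an atom in common, decide on membership; 9 non-hydrogen atoms is the largest member's size.

What is the reactant? It is an open chain built around one carbon-carbon double bond, the one between C7 and C2. C7 bears an amino group and a single hydrogen. C2 bears a second amino group and a nitrogen, and that nitrogen carries a formyl group, whose carbon is C8. Look at C8 now: it holds the nitrogen, a doubly bonded oxygen and H8, the hydrogen that has to change places. Where does H8 go? Across to C7: C8-H8 breaks and C7-H8 forms. And what does C8 take up in exchange? It takes up C2: in the same step C2-C8 forms and C2-C7 drops to a single bond. At the saddle point the reacting atoms C7, C2, C8 and H8 form a ring of four atoms. What do you find in the product? The new feature is a ring of three atoms: C2, the nitrogen and C8. C2 now bears its amino group and C7, C8 is a ring carbon with its doubly bonded oxygen, and C7 is a methylene carbon with its amino group.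

Geometries from B3LYP-D3(BJ)/def2-SVP; on them electronic energies in the gas phase, barriers from the minimum at the reactant end of the path. From M06-2X/def2-TZVP to ωB97M-V/def2-TZVP this step's barrier goes from 91.3 kcal/mol to 91.2 kcal/mol: by -0.1 kcal/mol. The 53 steps of its class computed alike show -0.5 kcal/mol in the median for that change, eight of ten between -2.0 kcal/mol and +0.8 kcal/mol: this step lies inside that span. The class's median move is small, -0.5 kcal/mol, so it is the allowance that counts; take the barrier at M06-2X/def2-TZVP of a next step computed alike and add the median of its class; the barrier at ωB97M-V/def2-TZVP should lie within 1.5 kcal/mol of that: the sum lay that near in eight of ten or more of the steps counted. For this step the sum of 91.3 kcal/mol and the median is 90.8 kcal/mol; the barrier at ωB97M-V/def2-TZVP is 91.2 kcal/mol, 0.4 kcal/mol away, within the allowance; without the median the distance is 0.1 kcal/mol; on this step the median added makes the miss larger, not smaller. This step is itself among the 53 steps counted.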